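`CN(C)C(=O)[CH:3]=[N+:9]=[N-:7].C[C:6]([N+](=O)[O-])=[CH2:5]`

I start with the bonds. C3-C6 forms. N7-C5 forms. These are the two new bonds, and nothing is marked as breaking. The partners are `CN(C)C(=O)[CH:3]=[N+:9]=[N-:7]` and `C[C:6]([N+](=O)[O-])=[CH2:5]`. In the diazo compound, C3 carries the dimethylamide carbonyl group and is doubly bonded to N9, which is doubly bonded to the terminal N7. In the nitroalkene, C6 carries the methyl group and the nitro group, and C5 is the methylene end.

Now I pair the ends. C3 goes to the substituted carbon C6. N7 goes to the methylene carbon C5. C3-N9 drops to a single bond. C6-C5 drops to a single bond. N9-N7 stays drawn as a double bond in the product, and I leave it at that. The product is `CN(C)C(=O)[C@@H]1N=NC[C@@]1(C)[N+](=O)[O-]`. I commit to this connectivity and move on.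

What does the crossing look like? At the saddle point the reacting atoms C3, N9, N7, C5 and C6 form a ring of five atoms, and the calculation labels the amide carbonyl group s-cis to the reacting C3-N9 double bond beside it. The saddle point and the minima on both sides were optimised at B3LYP-D3(BJ)/def2-SVP in the gas phase. Every other level named below is a single point on those geometries.

How high is the barrier? What does the closed ring pay back? Before any number I fix the convention: energies are given in electronic energy at B3LYP-D3(BJ)/def2-SVP in the gas phase, unless something else is named, and a barrier is counted from the separated molecules.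

For the climb, the geometry's own level returns an 8.2 kcal/mol barrier in electronic energy above the separated molecules at B3LYP-D3(BJ)/def2-SVP in the gas phase. For the step as a whole I note a -28.4 kcal/mol reaction energy in electronic energy between the separate, relaxed molecules of the two sides at B3LYP-D3(BJ)/def2-SVP in the gas phase.

How does the number look at the other levels? I keep the same functional name at the start and go through the basis sets. The next entry is a 7.1 kcal/mol barrier in electronic energy above the separated molecules at B3LYP-D3(BJ)/6-31G(d)//B3LYP-D3(BJ)/def2-SVP in the gas phase. Its partner value is a -31.1 kcal/mol reaction energy in electronic energy between the separate, relaxed molecules of the two sides at B3LYP-D3(BJ)/6-31G(d)//B3LYP-D3(BJ)/def2-SVP in the gas phase.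

Then comes the triple-zeta set, with a 13.1 kcal/mol barrier in electronic energy above the separated molecules at B3LYP-D3(BJ)/def2-TZVP//B3LYP-D3(BJ)/def2-SVP in the gas phase. As for the shift, going from B3LYP-D3(BJ)/def2-SVP to B3LYP-D3(BJ)/def2-TZVP//B3LYP-D3(BJ)/def2-SVP, in electronic energy in the gas phase, raises the barrier, counted from the separated molecules, by 4.9 kcal/mol. The two sides are separated by a -21.8 kcal/mol reaction energy in electronic energy between the separate, relaxed molecules of the two sides at B3LYP-D3(BJ)/def2-TZVP//B3LYP-D3(BJ)/def2-SVP in the gas phase.

Now another name. Here I find a 12.0 kcal/mol barrier in electronic energy above the separated molecules at M06-2X/6-311+G(d,p)//B3LYP-D3(BJ)/def2-SVP in the gas phase. Against the geometry's own level, going from B3LYP-D3(BJ)/def2-SVP to M06-2X/6-311+G(d,p)//B3LYP-D3(BJ)/def2-SVP, in electronic energy in the gas phase, raises the barrier, counted from the separated molecules, by 3.8 kcal/mol. The ring closure comes with a -32.1 kcal/mol reaction energy in electronic energy between the separate, relaxed molecules of the two sides at M06-2X/6-311+G(d,p)//B3LYP-D3(BJ)/def2-SVP in the gas phase.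

One level is left. It yields a 16.4 kcal/mol barrier in electronic energy above the separated molecules at ωB97X-D/def2-TZVP//B3LYP-D3(BJ)/def2-SVP in the gas phase. The step itself has a -28.9 kcal/mol reaction energy in electronic energy between the separate, relaxed molecules of the two sides at ωB97X-D/def2-TZVP//B3LYP-D3(BJ)/def2-SVP in the gas phase. And for the shift, going from B3LYP-D3(BJ)/def2-SVP to ωB97X-D/def2-TZVP//B3LYP-D3(BJ)/def2-SVP, in electronic energy in the gas phase, raises the barrier, counted from the separated molecules, by 8.2 kcal/mol.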